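On seeing `C(/c1ccccc1)=C\c1nc([c:1]2[cH:6][c:9]([cH:5][cH:12][c:4]2n1)[O:7][C:13](C)([CH:2]=[CH2:10])C)O>>c1ccccc1/C=C/c1n[c:4]2=[CH:12][C@@H:5]([C:9]([CH:6]=[c:1]2c(n1)O)=[O:7])[CH2:10][CH:2]=[C:13](C)C`, the forecaster judged the step to be clearly uphill. It reasoned that the benzene ring would give up its special stabilisation in the product.

In kind, the step is the Claisen rearrangement of an allyl aryl ether.

In the reactant O7 links the ring carbon C9 to C13, and C13 carries two methyl groups and the vinyl group made of C2 and C10. C5 and C6 are the two ring carbons next to C9. C6 is bonded to C1, and C1 and C4 are shared with the ring that holds the two nitrogens. In the product C13-O7 is gone and C10-C5 is a new bond. O7-C9 turns into a double bond, and so do C2-C13, C12-C4 and C1-C6. C10-C2, C9-C6 and C5-C12 drop to single bonds.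

The forecaster reasoned that the two methyl groups on C13 would weaken the breaking bond. It also expected them to stabilise the partial cationic, allyl-like character developing at C13, and that should pull the barrier down. The forecaster argued that attack at C5 would work against this. It expected a quinoid arrangement that would disturb the neighbouring ring as well. The forecaster thought that this would make the product especially high in energy, and it reasoned that the barrier should rise enough to cancel much of the gain from the methyl groups.

The forecaster pictured a transition state of somewhat dissociative character, and it expected both partial bonds to be stretched. The tertiary carbon-oxygen bond should be substantially stretched. The forecaster reasoned that an uphill step should have a fairly late transition state, so the forming C10-C5 bond should be moderately advanced.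

Now to the calculation. The neural network potential OrbMol v2 gave both geometries and energies. Barriers count from the reactant-side minimum, in gas-phase electronic energy.

For this step the computation yields a 21.4 kcal/mol reaction energy, between the two end minima. The saddle point comes in at a barrier of 39.1 kcal/mol. The blind guess of 35.0 kcal/mol for the barrier lay 4.1 kcal/mol too low. The path began from one initial conformer.

Next comes the structure of the saddle point itself. The Wiberg bond orders are those of GFN2-xTB. The two bonds that form and break appear there as C10-C5 with a bond order of 0.37 at the saddle and C13-O7 with a bond order of 0.20. At the ring carbon C9 and its neighbour C6, the same structure has O7-C9 with a bond order of 1.49, C9-C6 with a bond order of 1.21 and C1-C6 with a bond order of 1.48. The chain of C13, C2 and C10 shows C2-C13 with a bond order of 1.46 and C10-C2 with a bond order of 1.43. On the far side of C5 the ring has C5-C12 with a bond order of 1.32 and C12-C4 with a bond order of 1.42.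

Now the lengths. The optimised reactant has C13-O7 of length 1.46 Å at the start of the path, and the saddle point has C13-O7 at 2.24 Å at the transition state. The guess of 2.40 Å for C13-O7 ended up 0.16 Å too long.

For the forming bond, the product has C10-C5 at 1.57 Å at the product end of the path, and the saddle point has C10-C5 measuring 2.12 Å at the saddle. The forecast of 2.28 Å for C10-C5 was 0.16 Å too long. The potential aims to copy ωB97M-V/def2-TZVPD. A fit to DFT on like steps lowered the energy of the saddle point by three tenths of a kcal/mol.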